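At the reactant end of the path, before any bond has started to change, two molecules are on hand: `C[N-][N+]#CC(F)(F)F` and `C=C(CC)C(=O)OC`. With labels on the reacting atoms, the step is drawn as `C[N-:8][N+:1]#[C:4]C(F)(F)F.CC[C:5](C(=O)OC)=[CH2:2]>>CC[C@@:5]1(C(=O)OC)[N:8](C)[N:1]=[C:4](C(F)(F)F)[CH2:2]1`. The step drawn here, read from left to right, is a 1,3-dipolar cycloaddition of a nitrile imine to an alkene.

The nitrile imine is a chain of three reacting atoms. N8 bears a methyl group and the formal negative charge. N1, its neighbour, bears the formal positive charge and is joined to C4 by a triple bond. C4 carries the trifluoromethyl group. In the alkene, C5 bears an ethyl group and the methyl ester group, and a double bond joins C5 to C2, a methylene end.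

The structure on the right of the arrow holds a ring of five atoms: C5, N8, N1, C4 and C2. The ends of the chain meet the ends of the alkene, so two bonds form: C4-C2, a new bond between the carbon with the trifluoromethyl group and the methylene end, and N8-C5, a new bond between the methylated nitrogen and the carbon with the ester group. C2-C5 drops to a single bond. C4-N1, a triple bond on the left, stands as a double bond in the ring. N8-N1 is drawn as a single bond on both sides of the arrow. The drawn ring carries no formal charges, and C5 is a stereocentre bearing the ethyl group, the ester group, N8 and C2.

Following the path calls for energies and bond orders. What follows is electronic energy at B3LYP-D3(BJ)/def2-SVP in the gas phase, with each barrier counted from the complex of the two partners, wherever nothing else is named. Throughout, bond orders are Wiberg bond orders in the IAO basis. Along the path the bonds change in one stage.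

Where does the transition state lie? In the calculation, 27% of the stretch of the path in which the bonds change lies before the transition state. The two forming bonds have made 18% of their change in bond order at the transition state, on average: by that measure (under 40% early, over 60% late) it is early; where it lies on the way, in per cent of the stretch, is another measure.

How high does that saddle point stand? The computed saddle point carries a barrier that comes to 3.9 kcal/mol in electronic energy above the complex of the two partners at B3LYP-D3(BJ)/def2-SVP in the gas phase. Beside it stands a barrier that comes to 6.8 kcal/mol in electronic energy above the complex of the two partners at ωB97M-V/def2-TZVP//B3LYP-D3(BJ)/def2-SVP in the gas phase.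

The atoms to look at beyond the saddle point are C4 with C2 and N8 with C5. At 50% of the stretch of the path in which the bonds change, the electronic energy at B3LYP-D3(BJ)/def2-SVP in the gas phase is 3.0 kcal/mol below the complex of the two partners, with C4-C2 at 1.94 Å (bond order 0.64), N8-C5 at 2.35 Å (0.35). Then, for the same two bonds C4-C2 and N8-C5, at 99% of that stretch the energy is -44.8 kcal/mol, with C4-C2 at 1.53 Å (bond order 0.99), N8-C5 at 1.65 Å (0.84).

At 99% of that stretch the path is not yet at its end: the energy there lies 15.3 kcal/mol above the minimum at the product end of the path. For the whole step the calculation gives a reaction energy that comes to -60.1 kcal/mol in electronic energy between the minima at the two ends of the path at B3LYP-D3(BJ)/def2-SVP in the gas phase.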